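`CC(C)(C)[C:7](/[CH:8]=[CH:4]\[O:3][C:6](C)=O)=[O:2]`

Start with what sits where. A tert-butyl group sits on the ketone carbon C7, whose oxygen is O2. Next to C7 comes the vinyl carbon C8, with one hydrogen, double-bonded to C4, which has one hydrogen and the oxygen O3. On O3 sits an acetyl group: its carbon C6 bears a methyl group and a carbonyl oxygen of its own. As drawn: `CC(C)(C)[C:7](/[CH:8]=[CH:4]\[O:3][C:6](C)=O)=[O:2]>>CC(C)(C)/[C:7](=[CH:8]/[CH:4]=[O:3])[O:2][C:6](C)=O`. The step drawn here, read from left to right, is a 1,5-shift of an acyl group between the two oxygens of an enol ester of a 1,3-dicarbonyl compound.

So the reactant `C[C:6](=O)[O:3]/[CH:4]=[CH:8]\[C:7](=[O:2])C(C)(C)C` holds a ketone and an enol ester in one molecule, joined through the C8-C4 double bond. That double bond is drawn with C7 and O3 on the same side of it. Read along the chain O2, C7, C8, C4, O3: five atoms, with O2 double to C7, C7 single to C8, C8 double to C4 and C4 single to O3. C6 hangs on the O3 end of that chain, and O2 at the other end carries nothing beyond C7.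

Six bonds change. Two of them involve C6: O2-C6 forms and O3-C6 breaks. The other four lie in the chain. C7-C8 rises to a double bond, and C4-O3 rises to a double bond. O2-C7 drops to a single bond, and C8-C4 drops to a single bond. The methyl group and the carbonyl oxygen stay on C6, the tert-butyl group stays on C7, and the hydrogens stay on C8 and C4.

New in the product `C[C:6](=O)[O:2]/[C:7](=[CH:8]\[CH:4]=[O:3])C(C)(C)C`: an aldehyde at C4, which now bears its hydrogen, C8 and a doubly bonded O3, and an enol ester at C7, which now bears the tert-butyl group, a doubly bonded C8 and the acetylated O2. As drawn, O2 and C4 lie on the same side of the C7-C8 double bond.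

B3LYP-D3(BJ)/def2-SVP for energies, geometries and harmonic frequencies alike, an ideal gas at 298.15 K and 1 atm; in this class one molecule passes through the saddle point, and barriers count from the reactant at its lowest located minimum. A Gibbs free energy of activation adds to the electronic barrier the changes in zero-point energy, thermal enthalpy and, times minus the temperature, entropy. The barrier goes from 13.2 kcal/mol in electronic energy to 15.1 kcal/mol in free energy: by +1.9 kcal/mol. One molecule keeps its translation and nearly all its rotation: the entropy term alone comes to +3.0 kcal/mol. In the 213 reactions counted for this class the median correction is +0.7 kcal/mol, four in five from -0.2 kcal/mol to +1.6 kcal/mol; here it lies over that range. Adding 0.7 kcal/mol to the electronic barrier of each of these reactions gave the one in free energy to within 0.9 kcal/mol in at least four cases in five: the margin to keep. Here: 13.9 kcal/mol by the sum, 15.1 kcal/mol by the calculation: 1.2 kcal/mol apart, outside the margin.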